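What the forecaster had on the desk was a pair of structures and a short list of bonds. The starting material is `[H]/N=[CH:2]/[NH:8][C:7](NC)=[O:9]`, a urea whose inner nitrogen N8 carries a formimidoyl carbon, C2. The product is `[H]/N=[CH:2]/[O:9]/[C:7](NC)=[N:8]/[H]`, in which that same carbon sits on oxygen. Reading the two drawings side by side, N8-C2 breaks and O9-C2 forms; C7-N8 rises to a double bond and C7-O9 drops to a single bond. Both N8 and O9 hang on the same carbon, C7, so the atoms that take part, C2, N8, C7 and O9, close a ring of four atoms while the carbon group is handed across.

From that picture alone the forecaster reasoned as follows. A transfer of a trigonal carbon between two heteroatoms through a four-membered ring should have poor orbital overlap, and nothing in the molecule was expected to ease that by much. The imine nitrogen on the migrating carbon might help it tolerate partial bonding to two atoms at once, much as an acyl group would, and the nitrogen lone pairs around C7 should make the oxygen a willing nucleophile. Even so, the forecaster expected a high barrier, of the size thought typical for uncatalysed acyl-type shifts of this kind. On the position of the transition state, the forecaster took the isourea product to be the poorer partner in energy, having given up its carbon-oxygen double bond, and reasoned from there that the transition state should be late. For the two partial bonds, the expectation was that both would be stretched to roughly the same range inside the small ring, with the breaking bond to nitrogen set slightly longer than the forming bond to oxygen.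

Now to what the calculation gives. The geometry and frequencies come from B3LYP-D3(BJ)/def2-SVP in the gas phase. At this level the saddle point is a proper one, with a single imaginary frequency of 649i cm-1, and the reacting atoms do form the ring of four atoms. How is the motion over the top shared out? N8-C2 makes up 54% of the motion in the imaginary mode, and O9-C2 makes up 46% of the motion in the imaginary mode. The geometry there shows O9-C2 at 1.71 Å and N8-C2 at 1.83 Å at the transition state. For scale, the bond to nitrogen starts from an N8-C2 distance of 1.38 Å at the reactant end of the path, and the bond to oxygen ends at an O9-C2 distance of 1.37 Å at the product end of the path.

The bond orders tell how the hand-over is balanced: the Wiberg bond order (IAO basis) of O9-C2 at the transition state, 0.54, and that of N8-C2, 0.50, are about the same. Counted as progress, N8-C2 has come 57% of the way from its reactant to its product Wiberg bond order at the transition state, and O9-C2 has come 53% of the way from its reactant to its product Wiberg bond order. The calculation also gives a synchronicity of 0.97 at the transition state, and the path runs in one stage. The urea backbone is shifting in the same step, and the calculation finds C7-N8 with a Wiberg bond order (IAO basis) of 1.44 at the transition state and C7-O9 with a Wiberg bond order (IAO basis) of 1.23. The charges give a feel for the carbon in transit: the calculation has C2 carrying an IAO charge of 0.14 e at the reactant end of the path and then C2 carrying an IAO charge of 0.24 e at the transition state.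

Then the energy, which is what a bench chemist asks about. This level of theory gives a barrier of 63.6 kcal/mol in electronic energy above the minimum at the reactant end of the path. For the step as a whole it gives a reaction energy of 28.0 kcal/mol in electronic energy.

That leaves the guesses to be gone through one at a time. On the height of the climb: the forecast of 40.0 kcal/mol for the barrier in electronic energy came out 23.6 kcal/mol too low. On where the saddle point lies along the path: the blind forecast that the transition state would be late does not hold: the transition state is central. On the new bond to oxygen: the blind forecast of 1.85 Å for O9-C2 at the transition state came out 0.14 Å too long, which counts as a hit. On the bond to nitrogen: the forecast of 1.95 Å for N8-C2 came out 0.12 Å too long, which counts as a hit.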